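`C[NH:2][C@@H:4](N)[NH:1][C:7]#N`

C4, a stereocentre as drawn, carries one hydrogen and three nitrogens: N1, N2 and a plain amino group. N1 has a hydrogen and the cyano group, whose carbon is C7, and N2 has a hydrogen and a methyl group: `C[NH:2][C@@H:4](N)[NH:1][C:7]#N>>[H]/[N:1]=[CH:4]/N.C[NH:2][C:7]#N`. A class here gathers steps in which the same bonds change; in this step a carbon-nitrogen bond forms, two carbon-nitrogen bonds break and a carbon-nitrogen single bond becomes a double bond; its fellow members are steps that start from one molecule, from a public data set, recomputed here. The sorting looks at the changing bonds and at which of them share an atom, at nothing beyond in the molecule; the members hold up to 10 non-hydrogen atoms. The reactant is one open-chain molecule of seven non-hydrogen atoms, and its chain runs from the methyl group through N2, C4, N1 and C7 to the terminal nitrile nitrogen. The amino group is a branch on C4. C7 carries no hydrogen, and its triple bond to nitrogen is the one multiple bond in the reactant. The cyano group changes nitrogens: N1-C7 breaks and N2-C7 forms. In the same step C4-N2 breaks, and this cuts the chain in two. C4-N1 rises to a double bond. At the saddle point N1, C4, N2 and C7 form a ring of four atoms. One product is formamidine, where C4 now has three substituents and is no longer a stereocentre, and N1 bears one hydrogen on its new double bond. The other is methylcyanamide, where N2 now bears the cyano group in place of C4. Barriers from the minimum at the reactant end of the path, in electronic energy, in the gas phase, on geometries optimised at B3LYP-D3(BJ)/def2-SVP. The barrier of this step: 63.6 kcal/mol at M06-2X/def2-TZVP; 62.0 kcal/mol at ωB97M-V/def2-TZVP; the move, -1.6 kcal/mol. Over 162 steps of the class, computed alike, that change has a median of -1.2 kcal/mol; its middle eight tenths run from -1.9 kcal/mol to -0.5 kcal/mol: this step lies inside that span. For a next step computed alike expect the barrier at ωB97M-V/def2-TZVP within 0.7 kcal/mol of its barrier at M06-2X/def2-TZVP plus the class's median: eight of ten or more of the counted steps lay inside. Taken as it is, this step's barrier at M06-2X/def2-TZVP misses the one at ωB97M-V/def2-TZVP by 1.6 kcal/mol; adding the median gives 62.4 kcal/mol and leaves 0.4 kcal/mol: within the allowance. This step is one of the 162 steps counted.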